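`CC(C)[N:9]=[N+:7]=[N-:2].FC(F)(F)OC[C:4]#[CH:5]`

The groups on the reacting atoms can be read straight from the drawing. The azide carries an isopropyl group on N9, and its three nitrogens run in a chain from N9 through N7 to the terminal N2, with N9-N7 and N7-N2 both drawn double, the formal positive charge on N7 and the formal negative charge on N2. The alkyne has its triple bond between C4 and C5: C5 bears a hydrogen, and C4 bears a methylene group whose oxygen holds a trifluoromethyl group. The reaction as drawn is `CC(C)[N:9]=[N+:7]=[N-:2].FC(F)(F)OC[C:4]#[CH:5]>>CC(C)[n:9]1[n:7][n:2][c:4](COC(F)(F)F)[cH:5]1`. As drawn, from left to right, this step is a 1,3-dipolar cycloaddition of an azide to an alkyne. Two bonds form, N9-C5 and N2-C4. The drawing pairs N9, the nitrogen with the isopropyl group, with C5, the carbon that bears the hydrogen, and N2, the terminal nitrogen, with C4, the carbon that bears the methylene group. The product as drawn holds a five-membered ring of three nitrogens and two carbons, and it carries no formal charge.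

Energies and bond orders lie beyond the drawing, and the calculation supplies them. For these, read every energy as electronic energy at B3LYP-D3(BJ)/def2-SVP in the gas phase unless the sentence names something else, and every barrier as measured from the complex of the two partners. Bond orders need a convention too: bond orders are Wiberg bond orders in the IAO basis and charges are IAO charges.

The path now runs from the azide and the alkyne toward the ring. The atoms to watch are the pairs N9 and C5, N2 and C4: at 3% of the stretch of the path in which the bonds change the electronic energy at B3LYP-D3(BJ)/def2-SVP in the gas phase is 12.9 kcal/mol above the complex of the two partners, with N9-C5 at 2.41 Å (bond order 0.09), N2-C4 at 2.58 Å (0.07). Where does the transition state lie? The transition state lies at 30% of the stretch of the path in which the bonds change. What do the same two pairs of atoms show at that place? At 30% of the stretch of the path in which the bonds change the electronic energy at B3LYP-D3(BJ)/def2-SVP in the gas phase is 18.0 kcal/mol above the complex of the two partners, with N9-C5 at 2.13 Å (bond order 0.30), N2-C4 at 2.25 Å (0.27). How high does the calculation place this saddle point? The calculation finds a barrier of 18.0 kcal/mol above the complex of the two partners, in electronic energy at B3LYP-D3(BJ)/def2-SVP in the gas phase. Beside it stands a barrier of 20.9 kcal/mol above the complex of the two partners, in electronic energy at ωB97M-V/def2-TZVP//B3LYP-D3(BJ)/def2-SVP in the gas phase. How far have the two new bonds come there? At the transition state the two forming bonds stand, on average, at 21% of their change in bond order; under 40% counts as early and over 60% as late, so it is early; the per cent of the stretch measures something else, the place on the way. Along the path the bonds change in one stage.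

Toward the ring, the pairs N9 and C5, N2 and C4 come back into view: at 99% of the stretch of the path in which the bonds change the electronic energy at B3LYP-D3(BJ)/def2-SVP in the gas phase is 51.2 kcal/mol below the complex of the two partners, with N9-C5 at 1.41 Å (bond order 1.22), N2-C4 at 1.39 Å (1.28). The point at 99% of that stretch is not the path's end: its energy stands 19.8 kcal/mol above the minimum at the product end of the path. For the step as a whole, the calculation gives a -71.0 kcal/mol reaction energy between the minima at the two ends of the path, in electronic energy at B3LYP-D3(BJ)/def2-SVP in the gas phase.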